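What has to change in `N#CC[N:1]=[N+:7]=[N-:3].COC[C:2](C)=[CH2:6]>>COC[C@:2]1(C)[N:1](CC#N)[N:7]=[N:3][CH2:6]1`, and how high is the barrier for it?

Let us take the bonds one at a time. Two bonds have to be made: N1-C2 forms and N3-C6 forms. Nothing on the drawing comes apart altogether, but two double bonds are affected: N1-N7 drops to a single bond, and C2-C6 drops to a single bond. The other bond of the azide chain, N7-N3, is drawn double on both sides of the arrow, so the drawing alone reports no change there.

Now look at what each atom carries. On the left stands `N#CC[N:1]=[N+:7]=[N-:3]`, an azide with three nitrogens in a row: N1, N7 and N3. N1 bears the cyanomethyl group, N7 is the middle atom with a formal positive charge, and N3 is the free end with a formal negative charge. Beside it stands `[CH2:6]=[C:2](C)COC`, an alkene whose double bond runs from C2 to C6. C6 is a bare methylene end. C2 carries a methyl group and a methoxymethyl group, so it has no hydrogen of its own.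

Which end of the azide goes to which end of the alkene? The drawing answers that. N1, the nitrogen with the cyanomethyl group, joins C2, the carbon with the two substituents, and the free end N3 joins the methylene end C6. Both new bonds belong to the same step, and at the saddle point the reacting atoms form a ring of five atoms.

In the product `COC[C@@:2]1(C)[CH2:6][N:3]=[N:7][N:1]1CC#N` a ring runs from C2 to N1, N7, N3 and C6 and back to C2: three nitrogens and two carbons. N1 now carries three single bonds, to C2, to N7 and to the cyanomethyl group, and no atom of the ring carries a formal charge. C2 has become a stereocentre with four different neighbours: N1, C6, the methyl group and the methoxymethyl group. The cyano group and the ether oxygen lie outside the bonds that change.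

Each number in a solvent rests on single points at the gas-phase geometries, in electronic energy at B3LYP-D3(BJ)/def2-SVP, and is set against the gas phase; the barrier is counted from the complex of the two partners; up to 0.5 kcal/mol counts as about the same. For this step the calculation finds a barrier of 16.7 kcal/mol in the gas phase. For acetonitrile, the conductor-like model raises the barrier by 0.1 kcal/mol; SMD lowers it by 0.8 kcal/mol: the first counts as about the same as in the gas phase. For toluene, the conductor-like model raises the barrier by 0.1 kcal/mol; SMD lowers it by 0.9 kcal/mol: the first counts as about the same as in the gas phase. Between the two solvents in the conductor-like model the barrier differs by 0.0 kcal/mol, which counts as about the same. Charges are IAO charges. The labelled atoms are N1, N7 and N3 of the azide chain and C2 and C6 of the alkene; at them N1-C2 and N3-C6 form, while N1-N7 and C2-C6 drop to single bonds. At the transition state the labelled atoms bear 0.20 e less charge, signs aside, than at the reactant end of the path. Take 100 steps computed alike whose labelled atoms bear over 0.10 e less charge, signs aside, at the transition state: acetonitrile in the conductor-like model lowers the barrier in 31 of them, leaves it about the same in 36 and raises it in 33; this step is among the 36 with about the same barrier; in SMD acetonitrile lowers this step's barrier.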